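Let us begin with what the forecaster could see, and what not. It had the drawn structures, the list of bonds that change, and the kind of calculation that was planned. It had no length, no bond order and no energy.

Here is the reactant, with labels: `[H]/N=[C:2](\[C:5](=O)O)[CH2:3][C:1](=O)C#C`. You can read the connections off it. C2 is the imine carbon, and it carries both the acid carbon C5 and the methylene carbon C3. C3 in turn carries the ketone carbon C1, which bears the ethynyl group. The products are `N=[C:2]=[CH2:3]` and `C#C[C:1](=O)[C:5](=O)O`. What has to change between the two pictures? C5-C1 forms. C3-C1 breaks. C5-C2 breaks. The four reacting carbons form a ring of four atoms at the saddle point.

How did the forecaster reason from there? The forecaster pictured a four-centre reorganisation in which the acid carbon would have to bridge its old and its new partner at once. It reasoned that such an arrangement should be poorly stabilised. The forecaster thought that the nitrogen lone pair and the electrophilic ketone carbon could help somewhat, and it expected the barrier to be high all the same. On the lengths, the forecaster argued that C3-C1 should be well stretched, since it would have to be largely gone for the cumulated product to appear. It expected C5-C2 to be somewhat less advanced than that. The forecaster assumed that the products would lie somewhat above the reactant and that making and breaking would be comparably advanced, so it guessed a central transition state.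

Now the calculation.

The energies are electronic energies at B3LYP-D3/TZVP in the gas phase, each side as the set optimised it, each molecule on its own: the energies and the saddle point come from the RGD1 data set, which assigned the saddle point to this reaction with a trained classifier and reports no path followed from it at a DFT level. Ours are the bond orders (Wiberg, IAO basis) and the IAO charges, at B3LYP-D3(BJ)/def2-SVP on the set's geometries.

What does the four-membered ring look like at the saddle point? The calculation gives lengths of 2.01 Å for C5-C1 and 1.63 Å for C3-C1 and 2.41 Å for C5-C2 at the transition state. The bond orders speak to the same two breaking bonds: the bond order of C5-C2 at the transition state, 0.13, is smaller than that of C3-C1, 0.78. On how much of its change each shows: C5-C2 stands at 86% of its change in bond order at the transition state, and C3-C1 stands at 18% of its change in bond order. For the new bond, C5-C1 stands at 49% of its change in bond order. Over the whole set, on average the three forming and breaking bonds stand at 51% of their change in bond order.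

How high is the saddle point? The calculation gives a barrier above the reactant that comes to 80.1 kcal/mol. For the two sides it gives a reaction energy that comes to 30.0 kcal/mol. The way back has a reverse barrier of 50.1 kcal/mol above the separate products.

Now you can go through the items one at a time. On the bond from the methylene carbon to the ketone carbon: the blind forecast of 2.10 Å for C3-C1 at the transition state is 0.47 Å longer than the calculated value. On the bond from the acid carbon to the imine carbon: the forecast of 1.90 Å for C5-C2 is 0.51 Å shorter than the calculated value. On the position of the saddle point: the blind forecast that the transition state would be central holds: the saddle point is central. On the height: the blind forecast of 60.0 kcal/mol for the barrier lies 20.1 kcal/mol under the calculated value.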